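`CO[C:6]1=[C:3]([Si](C)(C)C)[CH2:4][O:9][C:2](=O)[CH2:1]1`

A methoxy group sits on C6 and a trimethylsilyl group on C3, the two ends of the carbon-carbon double bond of the ring. C4 is a methylene between C3 and the ring oxygen O9. C1 is a methylene between C6 and the carbonyl carbon C2. The ring of the reactant has six members. The reaction as drawn is `CO[C:6]1=[C:3]([Si](C)(C)C)[CH2:4][O:9][C:2](=O)[CH2:1]1>>CO[C:6]([C:3]([Si](C)(C)C)=[CH2:4])=[CH2:1].O=[C:2]=[O:9]`. The step drawn here, read from left to right, is a retro-hetero-Diels-Alder loss of carbon dioxide from a 3,6-dihydro-2-pyranone to a diene.

Two bonds break, C1-C2 and C4-O9, and C2 leaves with O9 and the carbonyl oxygen as carbon dioxide. C1-C6, C3-C4 and C2-O9 each rise to a double bond, and C6-C3 drops to a single bond.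

What should the structures lead one to expect? The forecaster reasoned that both ring bonds would split in a single stage, through one transition state with no intermediate. It reasoned that C4-O9 should be the weaker bond, and that the methoxy group would feed the positive character building on the allylic unit. The forecaster expected C4-O9 to run ahead of C1-C2, since breaking C1-C2 first would put anionic character on a methylene. The barrier was expected to come from two strong sigma bonds loosening while a six-electron array assembled. The methoxy and silyl groups were expected to lower it somewhat. The forecaster judged that the transition state would lie midway along the path.

Now the path itself. What follows is electronic energy at B3LYP-D3(BJ)/def2-SVP in the gas phase wherever nothing else is named, with each barrier counted from the minimum at the reactant end of the path. By bond order is meant the Wiberg bond order in the IAO basis, by charge the IAO charge. The bonds to watch are C1-C2 and C4-O9: at 23% of the stretch of the path in which the bonds change the electronic energy at B3LYP-D3(BJ)/def2-SVP in the gas phase is 22.7 kcal/mol above the minimum at the reactant end of the path, with C1-C2 at 1.57 Å (bond order 0.88), C4-O9 at 1.89 Å (0.59).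

Where does the transition state lie? The transition state comes at 48% of the stretch of the path in which the bonds change. The blind forecast that the transition state would be central holds: judged by how far the bond changes have come, the transition state is central.

How high is it? The calculation gives a barrier of 28.9 kcal/mol in electronic energy above the minimum at the reactant end of the path at B3LYP-D3(BJ)/def2-SVP in the gas phase, alongside a barrier of 33.0 kcal/mol in electronic energy above the minimum at the reactant end of the path at ωB97M-V/def2-TZVP//B3LYP-D3(BJ)/def2-SVP in the gas phase. On the height of the climb, the blind forecast of 36.0 kcal/mol for the barrier in electronic energy above the minimum at the reactant end of the path at B3LYP-D3(BJ)/def2-SVP in the gas phase lies 7.1 kcal/mol over the calculated value.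

How far have C1-C2 and C4-O9 come at that point? At 48% of the stretch of the path in which the bonds change the electronic energy at B3LYP-D3(BJ)/def2-SVP in the gas phase is 28.9 kcal/mol above the minimum at the reactant end of the path, with C1-C2 at 1.68 Å (bond order 0.71), C4-O9 at 2.23 Å (0.26).

Do the two bonds change together or one after the other? The blind forecast that the path would run in one stage holds: along the path the bonds change in one stage. The forecast that C4-O9 would change before C1-C2 along the path holds: along the path C4-O9 changes before C1-C2. In numbers, C4-O9 is half changed at 33% of the stretch of the path in which the bonds change, and C1-C2 is half changed at 65% of that stretch.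

Turn back to C1-C2 and C4-O9 on the far side of the saddle point: at 75% of the stretch of the path in which the bonds change the electronic energy at B3LYP-D3(BJ)/def2-SVP in the gas phase is 22.1 kcal/mol above the minimum at the reactant end of the path, with C1-C2 at 2.00 Å (bond order 0.33), C4-O9 at 2.50 Å (0.05).

The point at 75% of that stretch is not the path's end: its energy stands 25.5 kcal/mol above the minimum at the product end of the path. The step has a reaction energy in electronic energy between the minima at the two ends of the path at B3LYP-D3(BJ)/def2-SVP in the gas phase that comes to -3.4 kcal/mol.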